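`CCC/[C:5](C)=[S+:9]/[O-:2].FC(F)[C:7]#[CH:1]>>CCC[C@@:5]1(C)[S:9][O:2][C:7](C(F)F)=[CH:1]1`

`C/[C:5](C1OCCO1)=[S+:9]\[O-:2].FC(F)[C:7]#[CH:1]>>C[C@@:5]1(C2OCCO2)[S:9][O:2][C:7](C(F)F)=[CH:1]1`

Taken from left to right as drawn, the one reaction is a 1,3-dipolar cycloaddition of a sulfine (a thiocarbonyl oxide) to an alkyne and so is the other.

Both the propyl member and the 1,3-dioxolan-2-yl member have the same alkyne on the left-hand side: a terminal one, with hydrogen on C1 and a difluoromethyl group on C7. Beside it stands a sulfine with a methyl group on C5, a double bond between C5 and S9, a formal positive charge on S9 and a formal negative charge on O2, which is bonded to S9. The right-hand side of each reaction is one uncharged molecule, a five-membered ring of C5, S9, O2, C7 and C1. It has two bonds that the left-hand side lacks: C5-C1 forms and O2-C7 forms. C5-S9 drops to a single bond, and C1-C7, a triple bond on the left-hand side, is the ring's double bond on the right-hand side. No pair of atoms bonded on the left-hand side is left without a bond on the right-hand side.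

The one group that is changed stands on C5, an atom whose bonds change, and it stands there on both sides. In the propyl member it is a propyl chain, joined to C5 through its terminal carbon. In the 1,3-dioxolan-2-yl member it is a five-membered ring of three carbons and two oxygens, joined to C5 through the carbon between the two oxygens.

Reactants and products keep the structures optimised at B3LYP-D3(BJ)/def2-SVP, where their harmonic frequencies are computed as well; either member's reaction energy is a difference between the separate, relaxed molecules of the two sides: right-hand side less left-hand side; lower means further towards the negative; at 1.0 kcal/mol or less apart, two reaction energies are too close to call; neither the level nor the medium changes: each number is a reaction energy at B3LYP-D3(BJ)/def2-SVP in the gas phase; free energy is meant at 298.15 K, with each molecule as an ideal gas at 1 atm; both reactions join two molecules into one; the entropy lost with the free motion of two molecules enters only the free energy, with a plus sign.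

In electronic energy, -63.3 kcal/mol is computed as the reaction energy of the propyl member, -67.8 kcal/mol as that of the 1,3-dioxolan-2-yl member; the difference comes to 4.5 kcal/mol, and the lower value belongs to the 1,3-dioxolan-2-yl member.

The reaction energies in free energy are -46.2 kcal/mol (the propyl member) and -50.0 kcal/mol (the 1,3-dioxolan-2-yl member); the 1,3-dioxolan-2-yl member's reaction energy is the lower of the two, by 3.8 kcal/mol.

On paper, the 1,3-dioxolan-2-yl member's reaction forwards and the propyl member's backwards add up to an exchange, whose energy is the 1,3-dioxolan-2-yl member's reaction energy less the propyl member's.

From electronic energy to free energy, +17.1 kcal/mol is the shift of the propyl member's reaction energy and +17.8 kcal/mol that of the 1,3-dioxolan-2-yl member's: the difference goes from -4.5 kcal/mol to -3.8 kcal/mol, a change of 0.7 kcal/mol.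

In this class, where 566 pairs of 461 reactions are counted, signs aside, the median is 17.2 kcal/mol for a reaction energy's shift and 0.6 kcal/mol for a difference's change, and 1.0 kcal/mol bounds the change in eight pairs out of ten; for the 435 pairs that can be ranked in electronic energy, the ranking in free energy is the same in 403, reversed in none and too close to call in 32; that count includes this pair.

On a further pair from this class, take the difference in free energy to be its value in electronic energy: within 1.0 kcal/mol of that value eight times out of ten; in 403 of the 435 ranked pairs the lower member stays the same; for a single reaction energy the median shift is 17.2 kcal/mol, two times the difference's 0.6 kcal/mol or more; the accuracy of the harmonic treatment is not what these counts test.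

This pair: a change of 0.7 kcal/mol in the difference, within the 1.0 kcal/mol that covers eight pairs in ten; the 1,3-dioxolan-2-yl member stays the lower member, in electronic energy and in free energy.

How often such an estimate holds was counted on some computed cases of the class; for further cases it may hold less often.

A basis as small as def2-SVP describes oxidised sulfur poorly. On the same geometries the more reliable ωB97M-V/def2-TZVP gives electronic reaction energies of -51.8 kcal/mol for the propyl member and -56.2 kcal/mol for the 1,3-dioxolan-2-yl member.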